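Which bonds have to go, and which change, when `O=[c:5]1[o:3][c:1](-c2ccc(-c3ccccc3)s2)[n:9][s:6]1>>O=[C:5]=[O:3].c1ccc(-c2ccc([C:1]#[N+:9][S-:6])s2)cc1` is read from left to right?

The step drawn here, read from left to right, is a loss of carbon dioxide from a 1,3,4-oxathiazol-2-one to a nitrile sulfide.

C1-O3 and S6-C5 are the two bonds that break. Both belong to the ring of the reactant, `O=[c:5]1[o:3][c:1](-c2ccc(-c3ccccc3)s2)[n:9][s:6]1`. That ring has five atoms: going round it, C5, O3, C1, N9 and S6, with S6 closing back on C5. C5 is the carbonyl carbon: it carries an oxygen outside the ring, and its two ring neighbours are O3 and S6. C1 stands between O3 and N9, and its substituent is a thiophene ring, joined through the carbon next to the thiophene sulfur. The other carbon next to that sulfur bears a phenyl group. The thiophene sulfur is a separate atom from S6, and the bonds around it stay as drawn.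

Cutting C1-O3 and S6-C5 opens the ring in two places, so two molecules come out of one. C5, O3 and the carbonyl oxygen form `O=[C:5]=[O:3]`, in which C5-O3 rises to a double bond and C5 bears two double bonds to oxygen. The other molecule is `[S-:6][N+:9]#[C:1]c1ccc(-c2ccccc2)s1`, an open chain. In it, C1-N9 is drawn as a triple bond, and C1 bears the thiophene ring and N9. N9 carries a formal positive charge, and S6, now the end atom of the chain, carries a formal negative charge.

Gas phase, electronic energies, barriers from the reactant at its lowest located minimum; the geometries come from B3LYP-D3(BJ)/def2-SVP. This step's barrier reads 40.6 kcal/mol at M06-2X/def2-TZVP and 41.9 kcal/mol at ωB97M-V/def2-TZVP, a move by +1.3 kcal/mol. The 170 steps of its class computed alike show +1.1 kcal/mol in the median for that change, eight of ten between +0.7 kcal/mol and +1.2 kcal/mol: this step lies over the upper end of that span. What to allow for on a next step of this class computed alike: 0.4 kcal/mol around the barrier at M06-2X/def2-TZVP with the class's median added, as in eight of ten or more of these steps. On this step itself 40.6 kcal/mol with the median added gives 41.7 kcal/mol, 0.2 kcal/mol from the 41.9 kcal/mol at ωB97M-V/def2-TZVP: within that allowance; that allowance is the span's longer side: a step can lie beyond the nearer end of the span and within the allowance; without the median added the miss is 1.3 kcal/mol; this step is itself among the 170 steps counted.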